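In `C/[N+:1]([CH2-:5])=[CH:3]\c1ccccc1` the carbon C3 carries a phenyl group and one hydrogen and stands double-bonded to N1. The nitrogen N1 is formally positive and also bears a methyl group and the methylene end C5, which is formally negative. Two carbon ends thus flank one nitrogen: C3 with its phenyl group, and C5 with two hydrogens. In `Br[C:4]#[CH:8]` the two carbons of the triple bond are also unlike each other, with bromine on C4 and hydrogen on C8.

Each carbon end can meet either carbon of the triple bond, and this gives a fork with two branches. The substituted carbon at substituted carbon path is `C/[N+:1]([CH2-:5])=[CH:3]\c1ccccc1.Br[C:4]#[CH:8]>>C[N:1]1[CH2:5][CH:8]=[C:4](Br)[C@@H:3]1c1ccccc1`: C3-C4 forms and C5-C8 forms. The substituted carbon at unsubstituted carbon path is `C/[N+:1]([CH2-:5])=[CH:3]\c1ccccc1.Br[C:4]#[CH:8]>>C[N:1]1[CH2:5][C:4](Br)=[CH:8][C@@H:3]1c1ccccc1`: C3-C8 forms and C5-C4 forms. Each product is a five-membered ring made of N1, C3, C4, C5 and C8, with the methyl group on N1 and the phenyl group on C3. In both drawn products C3-N1 drops to a single bond, and the triple bond between C4 and C8 has become a double bond. The two rings differ in the neighbour of the carbon that holds bromine: the phenyl-bearing C3 in one, the methylene carbon C5 in the other.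

The drawings leave several matters open. How far apart are the reacting carbons at each transition state? What energy does each path have there? Does anything at the two transition states set them apart?

Bond orders are Wiberg bond orders in the IAO basis and charges are IAO charges, at B3LYP-D3(BJ)/def2-SVP. Along the pairing of C3 with C4, the optimised structure has C3-C4 at 2.63 Å and C5-C8 at 2.59 Å at the transition state of the substituted carbon at substituted carbon path. Along the pairing of C3 with C8, the calculation finds C3-C8 at 2.64 Å and C5-C4 at 2.55 Å at the transition state of the substituted carbon at unsubstituted carbon path.

Next comes the energy of these two structures. Unless something else is named, an energy here is an electronic energy at ωB97M-V/def2-TZVP on geometries from B3LYP-D3(BJ)/def2-SVP in the gas phase and a barrier is counted from the separated molecules. Placed side by side, the barrier in electronic energy above the separated molecules at ωB97M-V/def2-TZVP//B3LYP-D3(BJ)/def2-SVP in the gas phase on the substituted carbon at substituted carbon path, -2.1 kcal/mol, and that on the substituted carbon at unsubstituted carbon path, -2.1 kcal/mol, are about the same. Expressed as a gap, the barrier in electronic energy above the separated molecules at ωB97M-V/def2-TZVP//B3LYP-D3(BJ)/def2-SVP in the gas phase of the substituted carbon at unsubstituted carbon path and that of the substituted carbon at substituted carbon path lie 0.0 kcal/mol apart, which counts as about the same. On these computed barriers, the substituted carbon at substituted carbon path and the substituted carbon at unsubstituted carbon path lie too close to name a winner. The two drawn products can be compared in the same manner: the reaction energy in electronic energy between the separate, relaxed molecules of the two sides at ωB97M-V/def2-TZVP//B3LYP-D3(BJ)/def2-SVP in the gas phase on the substituted carbon at substituted carbon path, -96.4 kcal/mol, and that on the substituted carbon at unsubstituted carbon path, -96.2 kcal/mol, are about the same.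

The transition states remain to be examined, one question at a time. Which of the two new bonds has come further on each path? At the transition state of the substituted carbon at substituted carbon path, C5-C8 and C3-C4 are about equally far along. For the rival pairing, at the transition state of the substituted carbon at unsubstituted carbon path, C5-C4 and C3-C8 are about equally far along. Where along the reaction do the two structures stand? The transition state is early in both paths. And how is charge spread over the two carbon ends of the nitrogen partner? The two paths are about the same in the charge on C3 and the charge on C5, all at the transition state.

That leaves the carbons of the former triple bond, where bromine and hydrogen mark the difference between the two atoms. The calculation places -0.21 e on C4 at the transition state of the substituted carbon at substituted carbon path and -0.25 e on C8. On the rival path the same two atoms hold -0.20 e on C4 at the transition state of the substituted carbon at unsubstituted carbon path and -0.25 e on C8.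

One comparison of energies can still be made, on the level of the geometries themselves: the barrier in electronic energy above the separated molecules at B3LYP-D3(BJ)/def2-SVP in the gas phase on the substituted carbon at substituted carbon path, -3.9 kcal/mol, and that on the substituted carbon at unsubstituted carbon path, -3.7 kcal/mol, are about the same.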